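`N[C@H:2]1[NH:9][C@H:1](O)[NH:7]1`

Look at what hangs on the ring before anything else. You have a four-membered ring of C1, N7, C2 and N9, with the two carbons opposite each other and a hydrogen on each nitrogen. C1 carries a hydroxyl group and C2 carries an amino group, so each carbon has a ring nitrogen on either side and one more heteroatom outside the ring. Here is the reaction as drawn: `N[C@H:2]1[NH:9][C@H:1](O)[NH:7]1>>[H]/[N:9]=[CH:1]\O.[H]/[N:7]=[CH:2]\N`.

What must change? C1-N7 and C2-N9 break, while C1-N9 and C2-N7 each rise to a double bond. The ring comes apart into two fragments: N9 stays with C1 and its hydroxyl group, N7 stays with C2 and its amino group.

What would you expect from the structures alone? The forecaster reasoned that a synchronous break of such a ring would be electronically disfavoured, and that the path would run in two stages. It reasoned that a positive charge on C2 would be shared across two nitrogen lone pairs. It expected the oxygen on C1 to donate less well, so C2-N9 should lengthen before C1-N7. The forecaster judged that the barrier would come from the cost of stretching a carbon-nitrogen single bond in a neutral molecule, set against the gain of two carbon-nitrogen double bonds. The transition state should sit near the middle of the path.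

Now walk the path from the reactant end. Energies are given in electronic energy at B3LYP-D3(BJ)/def2-SVP in the gas phase, unless something else is named, and a barrier is counted from the minimum at the reactant end of the path. The bond orders are of Wiberg's kind, in the IAO basis and the charges are IAO charges. Look at C1-N7 and C2-N9 on the climb: 51% into the stretch of the path in which the bonds change, the electronic energy at B3LYP-D3(BJ)/def2-SVP in the gas phase stands at 46.8 kcal/mol above the minimum at the reactant end of the path; C1-N7 is 1.58 Å long (bond order 0.77), C2-N9 is 2.29 Å long (0.34).

Where does the transition state lie? The transition state comes at 54% of the stretch of the path in which the bonds change. The blind forecast that the transition state would be central holds: judged by how far the bond changes have come, the transition state is central.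

How high is the barrier? The calculation gives a 47.2 kcal/mol barrier in electronic energy above the minimum at the reactant end of the path at B3LYP-D3(BJ)/def2-SVP in the gas phase. Beside it stands a 49.4 kcal/mol barrier in electronic energy above the minimum at the reactant end of the path at ωB97M-V/def2-TZVP//B3LYP-D3(BJ)/def2-SVP in the gas phase. The blind forecast of 42.0 kcal/mol for the barrier in electronic energy above the minimum at the reactant end of the path at B3LYP-D3(BJ)/def2-SVP in the gas phase came out 5.2 kcal/mol too low.

Take C2-N9: C2-N9 is half changed at 43% of the stretch of the path in which the bonds change. For C1-N7, C1-N7 is half changed at 63% of that stretch. On the sequence, the blind forecast that C2-N9 would change before C1-N7 along the path has the numbers leaning in its favour: they put C2-N9 ahead, though not by enough on every measure for a firm call.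

How many stages does the path have? The forecast that the path would run in two stages does not hold: the path has a single stage.

Then look at C1-N7 and C2-N9 once more: 73% into the stretch of the path in which the bonds change, the electronic energy at B3LYP-D3(BJ)/def2-SVP in the gas phase stands at 33.4 kcal/mol above the minimum at the reactant end of the path; C1-N7 is 1.86 Å long (bond order 0.32), C2-N9 is 2.47 Å long (0.04). The point at 73% of that stretch is not the path's end: its energy stands 50.2 kcal/mol above the minimum at the product end of the path. For the whole step, the calculation finds a reaction energy in electronic energy between the minima at the two ends of the path at B3LYP-D3(BJ)/def2-SVP in the gas phase that comes to -16.8 kcal/mol.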